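In `C[C:7]#[N+:9][N-:2][C:1](c1cccc(Cl)c1)=[CH2:6]>>C[C:7]1=[N:9][N:2]=[C:1](c2cccc(Cl)c2)[CH2:6]1`, one bond has to be made, C7-C6, and none has to be broken outright: C7-N9, C1-C6 and N2-C1 stay in place and change their order. As drawn, from left to right, this step is a 1,5-electrocyclisation of an N-vinyl nitrile imine. The reactant is an open chain of five atoms in the order C6, C1, N2, N9, C7, with two substituents on it. C6 is a methylene end with two hydrogens, joined by a double bond to C1. C1 carries the aryl substituent, a phenyl ring with chlorine in the meta position, and is singly bonded to N2. N2 bears the formal negative charge and is singly bonded to N9. N9 bears the formal positive charge and is joined by a triple bond to C7, and C7 carries a methyl group. The new bond C7-C6 joins the two ends of the chain. C1-C6 drops to a single bond. N2-C1 rises to a double bond. C7-N9 drops from a triple to a double bond. N2-N9 is drawn as a single bond on both sides of the reaction. What is new in the product `CC1=NN=C(c2cccc(Cl)c2)C1` is a neutral five-membered ring with two adjacent nitrogen atoms; its saturated ring carbon keeps the two hydrogens, and the methyl and aryl groups stand on the two ring carbons that carry double bonds to nitrogen. On geometries from B3LYP-D3(BJ)/def2-SVP throughout: electronic energies in the gas phase, with barriers from the reactant at its lowest located minimum. 17.2 kcal/mol at B3LYP-D3(BJ)/def2-SVP, 16.0 kcal/mol at B3LYP-D3(BJ)/def2-TZVP: this step's barrier moves by -1.2 kcal/mol between the two. The 52 steps of its class computed alike show -1.1 kcal/mol in the median for that change, eight of ten between -1.4 kcal/mol and -0.9 kcal/mol: this step lies inside that span. Add the class's median to a barrier at B3LYP-D3(BJ)/def2-SVP: in eight of ten or more of these steps the sum lay within 0.3 kcal/mol of the barrier at B3LYP-D3(BJ)/def2-TZVP; on a next step of the class allow for as much. For this step too the sum came within the allowance: 16.1 kcal/mol, 0.1 kcal/mol from its barrier at B3LYP-D3(BJ)/def2-TZVP; without the median added the miss is 1.2 kcal/mol; this step is itself among the 52 steps counted.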